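`COc1ccccc1[C:8]1=[C:9](C)[CH2:5][S:3](=O)(=O)[CH2:1]1>>COc1ccccc1[C:8]([C:9](C)=[CH2:5])=[CH2:1].O=[S:3]=O`

`CO[C:8]1=[C:9](C)[CH2:5][S:3](=O)(=O)[CH2:1]1>>CO[C:8]([C:9](C)=[CH2:5])=[CH2:1].O=[S:3]=O`

The two reactions drawn here belong to one class: read from left to right, each is a cheletropic loss of sulfur dioxide from a 3-sulfolene to a diene.

What stays the same in both reactions is the ring and what happens to it. Each starting molecule is a five-membered ring of four carbons and one sulfur, and that sulfur carries two oxygens. S3 is bonded to the methylene carbons C1 and C5, C5 is bonded to C9, C1 is bonded to C8, and a double bond joins C8 and C9. C9 carries a methyl group. Two bonds break, C5-S3 and C1-S3, and the ring opens up at sulfur. The double bonds of the carbon chain shift: C5-C9 rises to a double bond, C8-C1 rises to a double bond, and C9-C8 drops to a single bond.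

The one group that changes stands on C8. In the 2-methoxyphenyl member, C8 carries a benzene ring, with a methoxy group on the ring carbon next to the point of attachment. In the methoxy member, C8 carries the oxygen of a methoxy group directly. C8 has no bond to sulfur, but it is bonded directly to C1, which loses its bond to S3, and the changed group therefore sits one atom away from a breaking bond.

Each reaction gives sulfur dioxide and an open-chain diene, with the changed group still on C8 and the methyl group still on C9.

Each structure is the one optimised in the gas phase, with the solvent model added by a single-point calculation; for either member a barrier is the height above the reactant at its lowest located minimum; two barriers that lie 1.0 kcal/mol or less apart count as too close to call; electronic energy and the level B3LYP-D3(BJ)/def2-SVP apply to every barrier here. For the 2-methoxyphenyl member the barrier in the gas phase is 20.8 kcal/mol, for the methoxy member it is 17.9 kcal/mol: the methoxy member has the lower barrier, by 2.9 kcal/mol. In a conductor-like polarizable continuum model of acetonitrile the calculation gives 22.3 kcal/mol for the 2-methoxyphenyl member and 18.1 kcal/mol for the methoxy member, a gap of 4.2 kcal/mol with the methoxy member as the lower. With the change of medium the 2-methoxyphenyl member's barrier moves by +1.5 kcal/mol and the methoxy member's by +0.2 kcal/mol; the methoxy member's barrier less the 2-methoxyphenyl member's makes a gap of -2.9 kcal/mol before the change and of -4.2 kcal/mol after, a move of 1.3 kcal/mol. Across 397 counted pairs of 293 reactions in this class, a gap moves by 0.7 kcal/mol in the median where a barrier moves by 0.9 kcal/mol (sizes alone), and by 1.5 kcal/mol or less in eight pairs of ten; counted over the 225 pairs whose gap is called in the gas phase: the same order in the conductor-like model of acetonitrile in 173, the other order in 1, too close to call in 51; the count takes in this pair too. When a further pair of the class is taken up, the gap in the gas phase stands for the gap in the conductor-like model of acetonitrile, give or take 1.5 kcal/mol in eight cases of ten; against a gap's 0.7 kcal/mol, a barrier's own median move is 0.9 kcal/mol: more, but not twice as much; what is counted is what the change of medium does to a pair's gap, not the error of the continuum model. This pair's own move of the gap, 1.3 kcal/mol, lies within the 1.5 kcal/mol that covers eight cases of ten; the methoxy member has the lower barrier in the gas phase and in the conductor-like model of acetonitrile alike: the order holds.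

How often such an estimate holds was counted on some computed cases of the class; for further cases it may hold less often.

On the same geometries the more reliable ωB97M-V/def2-TZVP gives gas-phase barriers of 35.9 kcal/mol for the 2-methoxyphenyl member and 31.4 kcal/mol for the methoxy member.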